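Question: for the step below, what are the barrier and the reaction energy at each level of theory applied to one set of optimised structures, and how far do the numbers differ from level to level?

The reactant is `COC(OC)c1cccc(-[c:8]2[n:1][s:9][c:3](=O)[o:5]2)c1`, which holds a five-membered ring joined to a benzene ring. That benzene ring also bears a dimethoxymethyl group, meta to the five-membered ring. C8 carries the benzene ring and is bonded to N1 and O5. C3 is bonded to O5 and S9, and it carries the carbonyl oxygen outside the ring. S9 is bonded to N1 and C3, so the ring runs through all five labelled atoms.

The step as drawn is `COC(OC)c1cccc(-[c:8]2[n:1][s:9][c:3](=O)[o:5]2)c1>>COC(OC)c1cccc([C:8]#[N+:1][S-:9])c1.O=[C:3]=[O:5]`. The step drawn here, read from left to right, is a loss of carbon dioxide from a 1,3,4-oxathiazol-2-one to a nitrile sulfide. Two bonds break: C8-O5 and S9-C3. In the drawn products, C8-N1 is a triple bond and C3-O5 is a double bond of carbon dioxide. The benzene ring stays on C8, and the dimethoxymethyl group stays on the benzene ring.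

The saddle point and the minima on both sides were optimised at B3LYP-D3(BJ)/def2-SVP, and every other level here is a single point on those geometries. How high does the saddle point stand above the reactant? What energy separates the two sides of the step? How far does each level differ from the level of the optimisation?

What follows is electronic energy at B3LYP-D3(BJ)/def2-SVP in the gas phase wherever nothing else is named, with each barrier counted from the reactant at its lowest located minimum. Start with the level of the optimisation, where the step has a barrier of 33.4 kcal/mol in electronic energy above the reactant at its lowest located minimum at B3LYP-D3(BJ)/def2-SVP in the gas phase. The two sides of the step are separated by a reaction energy in electronic energy between the separate, relaxed molecules of the two sides at B3LYP-D3(BJ)/def2-SVP in the gas phase that comes to 14.4 kcal/mol.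

Next comes B3LYP/def2-SVP, with the basis set unchanged. This single point gives a barrier of 33.5 kcal/mol in electronic energy above the reactant at its lowest located minimum at B3LYP/def2-SVP//B3LYP-D3(BJ)/def2-SVP in the gas phase. For the two sides, it gives a reaction energy in electronic energy between the separate, relaxed molecules of the two sides at B3LYP/def2-SVP//B3LYP-D3(BJ)/def2-SVP in the gas phase that comes to 9.5 kcal/mol. In electronic energy in the gas phase, the change from B3LYP-D3(BJ)/def2-SVP to B3LYP/def2-SVP//B3LYP-D3(BJ)/def2-SVP moves the barrier, counted from the reactant at its lowest located minimum, by 0.1 kcal/mol, which counts as about the same.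

The last level keeps the dispersion term and replaces the basis set. The single point at B3LYP-D3(BJ)/def2-TZVP gives a barrier of 32.8 kcal/mol in electronic energy above the reactant at its lowest located minimum at B3LYP-D3(BJ)/def2-TZVP//B3LYP-D3(BJ)/def2-SVP in the gas phase. The two sides now stand at a reaction energy in electronic energy between the separate, relaxed molecules of the two sides at B3LYP-D3(BJ)/def2-TZVP//B3LYP-D3(BJ)/def2-SVP in the gas phase that comes to 11.4 kcal/mol. In electronic energy in the gas phase, the change from B3LYP-D3(BJ)/def2-SVP to B3LYP-D3(BJ)/def2-TZVP//B3LYP-D3(BJ)/def2-SVP moves the barrier, counted from the reactant at its lowest located minimum, by 0.6 kcal/mol, which counts as about the same. Outside that comparison, ωB97M-V/def2-TZVP, which benchmarks usually find more accurate, gives this step a barrier of 41.0 kcal/mol and a reaction energy of +21.6 kcal/mol on the same geometries.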